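I begin where the forecaster began, with only the drawing in hand: `O=C/[CH:6]=[CH:4]/COC/[CH:8]=[CH:9]/[CH:5]=[CH2:3]>>O=C[C@@H:6]1[CH2:3][CH:5]=[CH:9][C@@H:8]2COC[C@H:4]21`. The forecaster thought at once of a ring closure within one chain. I check that against the atoms. C8, C9, C5 and C3 make a four-carbon run of alternating double and single bonds. C6 and C4 share a double bond, and C6 carries the aldehyde group. A methylene, an ether oxygen and a second methylene join C4 to C8. Two bonds form: C3-C6 closes, and C8-C4 closes. In the drawn product, C5-C9 rises to a double bond. C3-C5 drops to a single bond. C9-C8 drops to a single bond. C6-C4 drops to a single bond. The product as drawn has a six-membered carbon ring fused to a five-membered ring that holds the oxygen.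

Now the forecaster's reasoning, step by step. The forecaster reasoned that the aldehyde group would polarise the double bond next to it and leave C4 as the electron-poor end. It reasoned that the bond to C4 should therefore be the more advanced of the two at the saddle point. The forecaster argued that the short connector would keep C4 and C8 close from the start, so that this contact should come out the tighter one. The forecaster expected the free methylene end C3 to be much further from C6. On the barrier, the forecaster thought that a trans ring fusion through so short a connector would be costly to reach. It reasoned that gathering the flexible chain should cost entropy as well, so the barrier was expected in the upper range for ring closures of this kind. On the look of the saddle point, the forecaster pictured one bond well formed and the other only beginning. The forecaster concluded that the transition state would be central overall.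

I turn to the calculation, geometry before energy. The saddle point I look at is the one of the trans shape, with the aldehyde carbonyl s-trans to the C6-C4 double bond. My question is the distance between the free methylene end and the carbon next to the aldehyde group. The optimised structure has C3-C6 at 2.40 Å at the transition state. The forecast of 2.45 Å for C3-C6 was 0.05 Å too long, which counts as a hit. Then the contact beside the connector. There I find C8-C4 at 2.07 Å. On this second distance, the forecast of 2.08 Å for C8-C4 was 0.01 Å too long, which counts as a hit. For scale I note where both bonds end up. The finished ring shows C3-C6 at 1.55 Å at the product end of the path and C8-C4 at 1.53 Å.

Next, the height of the climb. I need a convention before any energy: the level is ωB97X-D/def2-SVP//B3LYP-D3(BJ)/def2-SVP in the gas phase and the energies are given in free energy (low modes after Grimme, 1 atm), unless something else is named; a barrier is counted from the minimum at the reactant end of the path. With that fixed, the computed path has a barrier of 20.9 kcal/mol in free energy (low modes after Grimme, 1 atm) above the minimum at the reactant end of the path at ωB97X-D/def2-SVP//B3LYP-D3(BJ)/def2-SVP in the gas phase. The blind forecast of 28.0 kcal/mol for the barrier in free energy (low modes after Grimme, 1 atm) above the minimum at the reactant end of the path at ωB97X-D/def2-SVP//B3LYP-D3(BJ)/def2-SVP in the gas phase was 7.1 kcal/mol too high. I also want the other end of the path. From minimum to minimum the step comes with a -34.8 kcal/mol reaction energy in free energy (low modes after Grimme, 1 atm) between the minima at the two ends of the path at ωB97X-D/def2-SVP//B3LYP-D3(BJ)/def2-SVP in the gas phase. As for the course in between, the path has a single stage.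

What remains is how far the bonds have come at the saddle point. One definition is needed: by bond order is meant the Wiberg bond order in the IAO basis, by charge the IAO charge, at B3LYP-D3(BJ)/def2-SVP. I take the two new bonds one at a time. C3-C6 stands at 29% of its change in bond order at the transition state. C8-C4 stands at 44% of its change in bond order. The four bonds of the old pi system come next. Among them I read a bond order of 1.39 for C5-C9 and a bond order of 1.53 for C3-C5. The remaining pair shows a bond order of 1.41 for C9-C8 and a bond order of 1.41 for C6-C4. I go back to the forming pair for one figure that covers both. On average the two forming bonds stand at 36% of their change in bond order. That brings me to the place of the saddle point along the path: the blind forecast that the transition state would be central does not hold: the transition state is early.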